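How much can the shape of one six-membered ring be worth, when the same bonds change on both sides of the fork?

Let us put the reaction on the board: `C[N+:1]([B-:2](F)(F)[CH2:6][C:7](c1cccnc1)=[CH2:9])=[CH2:3]>>C[N:1]([B:2](F)F)[CH2:3][CH2:9][C:7](c1cccnc1)=[CH2:6]`. We read the left side from the nitrogen. N1 carries a methyl group, a double bond to the methylene C3 and a single bond to B2, and the drawing puts a plus on N1 and a minus on B2. B2 holds two fluorines and the carbon C6. From C6 we go on to C7, which bears the pyridine ring and a double bond to the methylene end C9. Going across the arrow, C9-C3 forms and C6-B2 breaks. C7-C6 rises to a double bond, C9-C7 drops to a single bond, and N1-C3 drops to a single bond. On the right side, N1 keeps its methyl group and B2 its two fluorines, and a chain runs from N1 through C3 and C9 to C7, with C6 now the methylene end on C7.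

At the transition state the reacting atoms form a ring of six atoms: N1, B2, C6, C7, C9 and C3. Here the fork opens. Both paths make the same bond and break the same bond, and they go by the shape of that ring. One is the allyl shift over the boat, with the six atoms at the saddle point lying roughly as in the boat form of cyclohexane. The other is the allyl shift over the chair, with the six atoms lying roughly as in the chair form.

We need one yardstick on the board. By bond order is meant the Wiberg bond order in the IAO basis, at B3LYP-D3(BJ)/def2-SVP. Now the questions. How far has each bond come at each saddle point? How high is each barrier? And what in the two saddle points goes along with the barriers?

Take the boat. C9-C3 has made 47% of its change in bond order at the transition state of the allyl shift over the boat path, and C6-B2 has made 34% of its change in bond order. For the pair, on average the two forming and breaking bonds stand at 40% of their change in bond order. This path comes with a synchronicity of 0.84 at the transition state of the allyl shift over the boat path, and the transition state of the allyl shift over the boat path is central.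

Now the chair, with the same two bonds under our pen. C9-C3 has made 41% of its change in bond order at the transition state of the allyl shift over the chair path, and C6-B2 has made 22% of its change in bond order. Which of the two has come further here? C9-C3 is further along than C6-B2 at the transition state of the allyl shift over the chair path. For the pair, on average the two forming and breaking bonds stand at 31% of their change in bond order at the transition state of the allyl shift over the chair path. This path comes with a synchronicity of 0.70 at the transition state of the allyl shift over the chair path, and the transition state of the allyl shift over the chair path is early.

Now the energies, with one convention for all of them: the setting, unless another is named: electronic energy, ωB97M-V/def2-TZVP//B3LYP-D3(BJ)/def2-SVP, the gas phase, with a barrier measured from the reactant at its lowest located minimum. Both paths start from `C=C(C[B-](F)(F)[N+](=C)C)c1cccnc1` and end at `C=C(CCN(C)B(F)F)c1cccnc1`. Looking at the two ends of the arrow, the reaction energy in electronic energy between the reactant and the product, each at its lowest located minimum at ωB97M-V/def2-TZVP//B3LYP-D3(BJ)/def2-SVP in the gas phase on the allyl shift over the boat path, -23.3 kcal/mol, and that on the allyl shift over the chair path, -23.1 kcal/mol, are about the same. How high are the two saddle points? From the allyl shift over the boat path to the allyl shift over the chair path the barrier in electronic energy above the reactant at its lowest located minimum at ωB97M-V/def2-TZVP//B3LYP-D3(BJ)/def2-SVP in the gas phase goes down by 9.2 kcal/mol, from 17.6 kcal/mol to 8.4 kcal/mol. With that gap on the board, the allyl shift over the chair path is favoured over the allyl shift over the boat path, of the paths computed. Beside it we write a second pair of numbers: the barrier in electronic energy above the reactant at its lowest located minimum at B3LYP-D3(BJ)/def2-SVP in the gas phase on the allyl shift over the chair path, 4.2 kcal/mol, is lower than that on the allyl shift over the boat path, 13.1 kcal/mol.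

Now we set the two saddle points side by side, one bond at a time. For the forming bond, the share of its change in bond order that C9-C3 has made at the transition state of the allyl shift over the chair path, 41%, is smaller than that at the transition state of the allyl shift over the boat path, 47%. For the breaking bond, the share of its change in bond order that C6-B2 has made at the transition state of the allyl shift over the chair path, 22%, is smaller than that at the transition state of the allyl shift over the boat path, 34%. Over the pair, the mean share of their change in bond order that the two forming and breaking bonds have made at the transition state of the allyl shift over the chair path, 31%, is smaller than that at the transition state of the allyl shift over the boat path, 40%. And the balance between the two bonds? The synchronicity at the transition state of the allyl shift over the boat path, 0.84, is larger than that at the transition state of the allyl shift over the chair path, 0.70. Does the share of change in C6-B2 go along with the barrier here?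

In this pair the lower barrier in electronic energy above the reactant at its lowest located minimum at ωB97M-V/def2-TZVP//B3LYP-D3(BJ)/def2-SVP in the gas phase goes with the smaller share of its change in bond order that C6-B2 has made at the transition state.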